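The bonds to make and to change here are named by the atom labels of `C/[N:8]=[N+:2](\C)[N-:9]c1cc(F)cc(F)c1.[CH:1]#[CH:3]>>C[N:8]1[N:2](C)[N:9](c2cc(F)cc(F)c2)[CH:3]=[CH:1]1`. As drawn, from left to right, this step is a 1,3-dipolar cycloaddition of an azimine to an alkyne.

The azimine is an open chain of three nitrogen atoms, N8, N2 and N9. N8 stands at one end of the chain, carries a methyl group and is joined to the central N2 by a double bond. N2 carries a second methyl group and the formal positive charge, and a single bond links it to N9. N9 stands at the other end, with the formal negative charge and a phenyl ring that has fluorine on both of its meta carbons. The two ends of the chain therefore differ as drawn: a methyl group on N8, the fluorinated ring on N9. The alkyne is ethyne. Its carbons C1 and C3 are joined by a triple bond, and each bears one hydrogen and no other group, so the labels alone tell them apart.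

Two bonds form, each from an end of the chain to an alkyne carbon: N8-C1 at one end and N9-C3 at the other. N8-N2 drops to a single bond, and C1-C3 drops from a triple to a double bond. No drawn connection breaks. The methyl groups and the fluorinated ring stand outside every one of these changes. The product holds a new ring of five atoms, N8, N2, N9, C3 and C1, with no formal charge on any atom. In it, N8 bears its methyl group and the new bond to C1, N9 bears its fluorinated ring and the new bond to C3, and C1 and C3 each keep one hydrogen.

In this class two molecules meet at the saddle point; level, geometries and harmonic frequencies: B3LYP-D3(BJ)/def2-SVP, gas phase; both barriers count from the separated molecules. The energy that vibrations keep at absolute zero, the zero-point energy, differs between starting point and saddle point: that difference is added. In electronic energy 12.5 kcal/mol, with zero-point energy 13.4 kcal/mol: this reaction's correction comes to +0.9 kcal/mol. 338 reactions of the class are counted: their median correction is +1.0 kcal/mol, and four of five run from +0.7 kcal/mol to +1.3 kcal/mol. Adding 1.0 kcal/mol to the electronic barrier of each of these reactions gave the one with zero-point energy to within 0.3 kcal/mol in at least four cases in five: the margin to keep. For this reaction the sum is 13.5 kcal/mol, the computed barrier 13.4 kcal/mol: a gap of 0.1 kcal/mol, inside the margin.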